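The bonds to settle are named in `C[C@H:5]1[CH:6]=[C:1](c2cccc([N+](=O)[O-])c2)[CH2:2][C:3]1=[O:7]>>C/[CH:5]=[CH:6]/[C:1](c1cccc([N+](=O)[O-])c1)=[CH2:2].[C-:3]#[O+:7]`: C5-C3 and C2-C3 have to break, and no new bond between separate atoms has to be made. The step drawn here, read from left to right, is a cheletropic loss of carbon monoxide from a cyclic ketone to a diene.

Start with the ketone as drawn. C3 is the carbonyl carbon, double-bonded to O7 and joined to C5 and C2. The ring has five carbons, C1, C2, C3, C5 and C6, with a double bond between C6 and C1. C5 carries a methyl group, and C1 carries the nitrophenyl group. Once both ring bonds at C3 are gone, C3 and O7 leave as carbon monoxide, `[C-]#[O+]`. The open chain that remains is the diene `[CH2:2]=[C:1](/[CH:6]=[CH:5]/C)c1cccc([N+](=O)[O-])c1`. In that chain C5-C6 rises to a double bond, C1-C2 rises to a double bond, and C6-C1 drops to a single bond, while in the carbon monoxide C3-O7 rises to a triple bond.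

The saddle point and the minima on both sides were optimised at B3LYP-D3(BJ)/def2-SVP in gas phase, and every other level here is a single point on those structures. What does it cost to pull carbon monoxide out of this ring? How far does that figure differ from one level to another? And what does the whole step cost?

Barriers are counted from the reactant at its lowest located minimum; unless something else is named they are given in electronic energy, in the gas phase, at B3LYP-D3(BJ)/def2-SVP. For this ketone the climb comes to a 52.6 kcal/mol barrier in electronic energy above the reactant at its lowest located minimum at B3LYP-D3(BJ)/def2-SVP in the gas phase. The first single point gives a 51.2 kcal/mol barrier in electronic energy above the reactant at its lowest located minimum at B3LYP/6-31G(d)//B3LYP-D3(BJ)/def2-SVP in the gas phase. Next comes a 53.3 kcal/mol barrier in electronic energy above the reactant at its lowest located minimum at B3LYP/def2-SVP//B3LYP-D3(BJ)/def2-SVP in the gas phase. The third single point puts the same saddle point at a 48.5 kcal/mol barrier in electronic energy above the reactant at its lowest located minimum at B3LYP-D3(BJ)/def2-TZVP//B3LYP-D3(BJ)/def2-SVP in the gas phase. The remaining one has a 52.2 kcal/mol barrier in electronic energy above the reactant at its lowest located minimum at M06-2X/6-311+G(d,p)//B3LYP-D3(BJ)/def2-SVP in the gas phase.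

Now the two ends of the step, the ketone on one side and the diene with carbon monoxide on the other. On the optimised structures themselves the step has a reaction energy of 30.0 kcal/mol in electronic energy between the separate, relaxed molecules of the two sides at B3LYP-D3(BJ)/def2-SVP in the gas phase. The first single point gives a reaction energy of 25.7 kcal/mol in electronic energy between the separate, relaxed molecules of the two sides at B3LYP/6-31G(d)//B3LYP-D3(BJ)/def2-SVP in the gas phase. Next stands a reaction energy of 26.5 kcal/mol in electronic energy between the separate, relaxed molecules of the two sides at B3LYP/def2-SVP//B3LYP-D3(BJ)/def2-SVP in the gas phase. The third single point has a reaction energy of 23.0 kcal/mol in electronic energy between the separate, relaxed molecules of the two sides at B3LYP-D3(BJ)/def2-TZVP//B3LYP-D3(BJ)/def2-SVP in the gas phase. The remaining one gives a reaction energy of 23.7 kcal/mol in electronic energy between the separate, relaxed molecules of the two sides at M06-2X/6-311+G(d,p)//B3LYP-D3(BJ)/def2-SVP in the gas phase.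

Back to the barrier, one level at a time, in the same order. To begin with, going from B3LYP-D3(BJ)/def2-SVP to B3LYP/6-31G(d)//B3LYP-D3(BJ)/def2-SVP, in electronic energy in the gas phase, lowers the barrier, counted from the reactant at its lowest located minimum, by 1.4 kcal/mol. For the next single point, going from B3LYP-D3(BJ)/def2-SVP to B3LYP/def2-SVP//B3LYP-D3(BJ)/def2-SVP, in electronic energy in the gas phase, moves the barrier, counted from the reactant at its lowest located minimum, by 0.7 kcal/mol, which counts as about the same. Then, going from B3LYP-D3(BJ)/def2-SVP to B3LYP-D3(BJ)/def2-TZVP//B3LYP-D3(BJ)/def2-SVP, in electronic energy in the gas phase, lowers the barrier, counted from the reactant at its lowest located minimum, by 4.1 kcal/mol. And for the remaining one, going from B3LYP-D3(BJ)/def2-SVP to M06-2X/6-311+G(d,p)//B3LYP-D3(BJ)/def2-SVP, in electronic energy in the gas phase, moves the barrier, counted from the reactant at its lowest located minimum, by 0.4 kcal/mol, which counts as about the same.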